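In `Clc1cccc(-c2ccc[n:2]c2)c1.C[C:7](=[O:5])[O:1][OH:4]>>Clc1cccc(-c2ccc[n+:2]([O-:4])c2)c1.C[C:7]([OH:5])=[O:1]` two bonds have to be made, N2-O4 and H4-O5, and two broken, O4-H4 and O4-O1.

The step drawn here, read from left to right, is an oxidation of a pyridine at nitrogen to its N-oxide by a peracid.

The pyridine is a ring of six atoms in which N2 is the one nitrogen, bonded to its two ring carbons and carrying neither a hydrogen nor a substituent as drawn. One ring carbon lies between N2 and the carbon that carries a phenyl ring, joined through a single carbon-carbon bond, and that phenyl ring bears a chlorine atom meta to the link. The peracid is peracetic acid: a methyl group stands on C7, C7 is double-bonded to O5 and single-bonded to O1, and a chain runs from O1 through O4 to H4. O4 is the atom shared by both breaking bonds, and its two neighbours as drawn are O1 and H4. Neither reactant carries a formal charge. In the products N2 bears O4, with a formal positive charge on N2 and a formal negative charge on O4, and the former H4 stands on O5. At C7, O1-C7 rises to a double bond and C7-O5 drops to a single bond, which gives acetic acid, with O5 as its hydroxyl oxygen and O1 as its carbonyl oxygen.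

One level throughout, B3LYP-D3(BJ)/def2-SVP, geometries and harmonic frequencies included; 298.15 K, ideal gases at 1 atm each; in this class two molecules meet at the saddle point; each barrier is taken from the separated molecules. To the electronic barrier are added the changes in zero-point energy and thermal enthalpy and the entropy term, which is minus the temperature times the change in entropy. For this step the calculation gives 12.5 kcal/mol in electronic energy and 22.8 kcal/mol in free energy: its correction is +10.3 kcal/mol. +10.4 kcal/mol is the entropy term by itself: where two molecules moved and turned freely, one unit does so at the saddle point, and the rest has become vibration. 58 steps counted for the class: a median correction of +10.2 kcal/mol, four in five between +9.7 kcal/mol and +12.4 kcal/mol; this step's correction lies inside that range. The electronic barrier of a further step, raised by 10.2 kcal/mol, estimates the barrier in free energy; the margin, 2.2 kcal/mol, was enough for at least four in five counted steps. Tried on this step: 12.5 kcal/mol and 10.2 kcal/mol add up to 22.7 kcal/mol; the calculation gives 22.8 kcal/mol: 0.1 kcal/mol off, inside the margin.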